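`C=[CH:9]C.N[C:1](N)(O)[CH:5]=O`

On C1 of `N[C:1](N)(O)[CH:5]=O` sit two amino groups and a hydroxyl group, and its fourth bond runs to C5, the carbon of a formyl group, which bears its own hydrogen and the carbonyl oxygen. In `C=[CH:9]C`, which is propene, the reacting carbon C9 is the central carbon of the chain: it carries the methylene end through its double bond, the methyl group and H9. The step as drawn is `C=[CH:9]C.N[C:1](N)(O)[CH:5]=O>>N[CH:1](N)O.C=[C:9](C)[CH:5]=O`. The bonds that change in this step: a carbon-carbon bond forms, a carbon-hydrogen bond forms, a carbon-carbon bond breaks and a carbon-hydrogen bond breaks; the members of its class, steps that start from two molecules, drawn from a public data set and recomputed here, share this pattern. The class takes in which changing bonds share an atom and leaves out all else in a structure; in size the members go up to 10 non-hydrogen atoms.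

Two molecules enter and two leave, and between them the formyl group and H9 change places. In propene, C9-H9 breaks; in the aminated partner, C1-C5 breaks. C5-C9 forms between the formyl carbon and the central carbon of propene, and C1-H9 forms at the carbon that has given up its formyl group. Each of the four changing bonds shares an atom with two of the others. At the saddle point the reacting atoms C1, C5, C9 and H9 form a ring of four atoms. One product is diaminomethanol, `N[CH:1](N)O`, where C1 now bears the former H9; the other is methacrolein, `C=[C:9](C)[CH:5]=O`, where C9 now bears the formyl group.

Both barriers are electronic energies in the gas phase, counted from the separated molecules, on geometries from B3LYP-D3(BJ)/def2-SVP. -5.8 kcal/mol: by so much this step's barrier moves from B3LYP/def2-SVP, 74.3 kcal/mol, to B3LYP-D3(BJ)/def2-SVP, 68.5 kcal/mol. Its class, 86 steps computed alike, has a median of -5.7 kcal/mol for that change, with eight of ten from -6.9 kcal/mol to -4.4 kcal/mol: this step lies inside that span. What to allow for on a next step of this class computed alike: 1.3 kcal/mol around the barrier at B3LYP/def2-SVP with the class's median added, as in eight of ten or more of these steps. This step's own two misses: 5.8 kcal/mol with nothing added, 0.1 kcal/mol with the median added (68.6 kcal/mol against 68.5 kcal/mol); the second is within the allowance. This step is one of the 86 steps counted.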